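`CC[N+:8](=[CH2:4])[O-:9].C/[CH:3]=[CH:1]/[N+](=O)[O-]`

The ring in which the bonds change holds five atoms: C4, N8 and O9 of one partner and C1 and C3 of the other, as labelled in the reaction `CC[N+:8](=[CH2:4])[O-:9].C/[CH:3]=[CH:1]/[N+](=O)[O-]>>CC[N:8]1[CH2:4][C@H:1]([N+](=O)[O-])[C@@H:3](C)[O:9]1`.

As drawn, from left to right, this step is a 1,3-dipolar cycloaddition of a nitrone to an alkene.

The structures show what each atom brings to this ring. In `CC[N+:8](=[CH2:4])[O-:9]` the methylene carbon C4 is doubly bonded to N8, and N8 also carries the ethyl group and O9. N8 bears a formal positive charge and O9 a formal negative charge. In `C/[CH:3]=[CH:1]/[N+](=O)[O-]` the double bond joins C1, which bears the nitro group, to C3, which bears the methyl group. The drawn product `CC[N:8]1[CH2:4][C@H:1]([N+](=O)[O-])[C@@H:3](C)[O:9]1` has a five-membered ring in which N8 is bonded to C4, C4 to C1, C1 to C3, C3 to O9 and O9 back to N8. The formal charges on N8 and O9 are gone there, while the nitro group keeps its own. The ethyl, nitro and methyl groups stay on the atoms that carried them.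

Two bonds must form. C4-C1 joins the methylene carbon to the carbon with the nitro group, and O9-C3 joins the oxygen to the carbon with the methyl group. C4-N8 drops to a single bond, and C1-C3 drops to a single bond. The N8-O9 bond is drawn single on both sides. The transition state in the calculation is exo, with the nitro group as the reference group.

Energies and bond orders along the path need a convention. What follows is electronic energy at B3LYP-D3(BJ)/def2-SVP in the gas phase, with each barrier counted from the complex of the two partners, wherever nothing else is named. Further, by bond order is meant the Wiberg bond order in the IAO basis, by charge the IAO charge. Along the path the bonds change in one stage.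

Where does the transition state lie? The transition state comes at 53% of the stretch of the path in which the bonds change. The two pairs of atoms to look at there are C4 with C1 and O9 with C3: once 53% of the stretch of the path in which the bonds change lies behind, the electronic energy at B3LYP-D3(BJ)/def2-SVP in the gas phase has come to 11.0 kcal/mol above the complex of the two partners; C4-C1 measures 2.27 Å (bond order 0.33), O9-C3 measures 1.93 Å (0.45).

How high is the barrier? The calculation arrives at an 11.0 kcal/mol barrier in electronic energy above the complex of the two partners at B3LYP-D3(BJ)/def2-SVP in the gas phase. Beside it stands a 13.5 kcal/mol barrier in electronic energy above the complex of the two partners at ωB97M-V/def2-TZVP//B3LYP-D3(BJ)/def2-SVP in the gas phase.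

How far have the two forming bonds changed at the transition state? The two forming bonds have made 40% of their change in bond order at the transition state, on average: by that measure (under 40% early, over 60% late) it is central; where it lies on the way, in per cent of the stretch, is another measure.

Then C4-C1 and O9-C3 are the bonds to read once more: once 96% of the stretch of the path in which the bonds change lies behind, the electronic energy at B3LYP-D3(BJ)/def2-SVP in the gas phase has come to 13.5 kcal/mol below the complex of the two partners; C4-C1 measures 1.70 Å (bond order 0.87), O9-C3 measures 1.52 Å (0.88).

From the point at 96% of that stretch the energy has 7.5 kcal/mol yet to fall to the minimum at the product end of the path. The step as a whole comes to a -21.0 kcal/mol reaction energy in electronic energy between the minima at the two ends of the path at B3LYP-D3(BJ)/def2-SVP in the gas phase.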